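How far along its path does the saddle point lie when this ring gives up its nitrogen, and where does that stand among steps of the same class?

Let us take it slowly and begin at the reactant end of the path, before any bond has started to change. The whole step as drawn is `C[Si](C)(C)C[C@H:9]1[CH:3]=[CH:5][CH2:7][N:8]=[N:1]1>>C[Si](C)(C)C/[CH:9]=[CH:3]/[CH:5]=[CH2:7].[N:8]#[N:1]`. As drawn, from left to right, this step is a retro-Diels-Alder loss of dinitrogen from a 3,6-dihydropyridazine to a diene.

Now look at the reactant, `C[Si](C)(C)C[C@H:9]1[CH:3]=[CH:5][CH2:7][N:8]=[N:1]1`, and walk around its ring. N1 is double-bonded to N8, and N8 is single-bonded to C7. C7 is a methylene carbon joined to C5, C5 is double-bonded to C3, C3 is joined to C9, and C9 is bonded back to N1. That makes a ring of six atoms, four carbons and two nitrogens.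

Next, see what the reacting atoms bear. C9 carries one hydrogen and a trimethylsilylmethyl group: a methylene carbon attached to the ring, then a silicon with three methyl groups. C9 is also a stereocentre as drawn. C7, the other carbon bonded to nitrogen, carries two hydrogens. C3 and C5 carry one hydrogen each, and the two nitrogens carry nothing beyond their ring bonds. The one substituent on the ring therefore stands on C9.

Then follow the bonds. Two bonds break, both of them ring bonds from carbon to nitrogen: C9-N1 and C7-N8. This releases the two nitrogens as `[N:8]#[N:1]`, and N8-N1 rises to a triple bond. The four carbons that remain form an open chain, `C[Si](C)(C)C/[CH:9]=[CH:3]/[CH:5]=[CH2:7]`, running C9, C3, C5, C7. In that chain, C9-C3 rises to a double bond, C5-C7 rises to a double bond, and C3-C5 drops to a single bond. Apart from the two breaking bonds, every change is a change of order between atoms that are already bonded in the reactant.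

The trimethylsilylmethyl group stays on C9, which becomes one terminus of the diene and is no longer a stereocentre as drawn. C7 becomes the other terminus, a methylene end.

Counted from the minimum at the reactant end of the path, the energies are electronic, at B3LYP-D3(BJ)/def2-SVP in the gas phase; how far a bond has come is measured by the share made of its change in Wiberg bond order from end to end of the path. This step's barrier is 6.8 kcal/mol and its reaction energy -33.7 kcal/mol. The saddle point in numbers: C9-N1 1.85 Å (bond order 0.57) and C7-N8 1.78 Å (bond order 0.63). At the saddle point the two breaking bonds have come 36% of their way on the mean; its class, 274 steps computed alike, has a median of 38%, with eight of ten from 35% to 41%: this step lies at the lower edge of that span, within a point of its end. Of these steps the half with a reaction energy of -31.5 kcal/mol or under has its saddle points at a median of 38%, the other half at 39%: within a point of each other: in this class the two halves do not part; this step is of the more downhill half. Beside two other classes computed alike, from the most downhill on, each with its median reaction energy and the median of how far the bonds have come at its saddle points: this step's class, 274 steps: -31.5 kcal/mol, 38%; a 1,3-dipolar cycloaddition of an azimine to an alkene, 45 steps: -26.9 kcal/mol, 39%; a cheletropic loss of sulfur dioxide from a 3-sulfolene to a diene, 408 steps: +1.1 kcal/mol, 54%. Eight of ten or more of the steps of this step's class keep within 3 points of its median; allow for as much on a next step of the class. At the more reliable ωB97M-V/def2-TZVP the median reaction energy for the cheletropic loss of sulfur dioxide from a 3-sulfolene to a diene would be about +14 kcal/mol in place of +1.1 kcal/mol.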